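I start with the rings. A methoxybenzene ring and a pyrimidine ring are joined through an amide, and a sulfur bridge links the pyrimidine to a nitrobenzene ring. Here is the drawing: `C[O:2]c1cccc[c:3]1[C:8](=[O:5])[NH:7][c:1]1c(Sc2ccc([N+](=O)[O-])cc2)cnc(Cl)[n:4]1`. Ring carbon C3 carries the carbonyl carbon C8, and C8 carries O5. The methoxy oxygen O2 sits on the ring carbon beside C3. N7 holds H7 and the pyrimidine carbon C1. C1 lies between N4 and the carbon that bears the sulfur bridge. A chlorine sits on the carbon next to N4, and the nitro group sits at the far end of the outer ring.

No bond forms or breaks: this is a rotation about the carbon-nitrogen bond in an N-aryl amide. My axis is C8-N7, with the methoxybenzene ring on its carbon end and the pyrimidine ring on its nitrogen end. Both energies and geometries were computed with OrbMol v2 (a neural network potential). I have questions. Which atom holds the side of O5 at each end? Which way do C1 and H7 go at the top? Does C8-N7 stretch? Does N7 stay flat? Does H7 keep its contact with O2? Do the neighbouring bonds stay still?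

The side of O5 is held by C1 before the turn and by H7 after the turn. At the saddle point C1 and H7 straddle the carbonyl plane and lean away from O5. The torsion angle O5-C8-N7-H7 goes from about -165° through 96° at the saddle to about 10°. At the transition state the torsion angle O5-C8-N7-C1 comes to -113°; it is about -15° before the turn and about -165° after the turn. C8-N7 moves from 1.39 Å through 1.46 Å in the transition state to 1.40 Å. The sum of the three bond angles at N7 moves from 354° through about 355° in the transition structure to 360°. C8-O5 moves from 1.21 Å before the turn to 1.19 Å at the saddle point and to 1.21 Å after the turn. Before the turn C8-C3 is 1.51 Å, at the saddle point 1.49 Å, after the turn 1.49 Å. The contact H7···O2 stands at 2.4 Å in the transition structure, against 1.9 Å before the turn and 3.7 Å after the turn.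

Now I look at the rings. C3-C8 turns as well on the way. N7-C1 turns as well on the way. The tilt about N7-C1, counted from flat, is about 55° before the turn, about 20° in the transition structure and about 10° after the turn. The potential approximates ωB97M-V in def2-TZVPD.

Now I turn to the energies. The scale is gas-phase electronic energy, from the first minimum, where nothing else is named. The climb costs a barrier of 8.1 kcal/mol in electronic energy. The path was followed from a single initial conformer. I also note a free energy barrier of 7.2 kcal/mol at 298 K (Grimme's treatment of low modes) and 6.4 kcal/mol in electronic energy for the reverse step. The second minimum sits 1.7 kcal/mol above the first in electronic energy. The free energy of the step at 298 K comes to 0.7 kcal/mol. Only one of the two paths over the top was followed.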